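Bonds to account for in `Clc1ccccc1-[n:1]1[n:3][n:9][c:7](-c2ccccc2)[n:4]1>>Clc1ccccc1[N-:1][N+:4]#[C:7]c1ccccc1.[N:3]#[N:9]`, by label: C7-N9 and N1-N3 have to break, and C7-N4 and N3-N9 are the two whose order changes. The step drawn here, read from left to right, is a loss of dinitrogen from a 2,5-disubstituted tetrazole to a nitrile imine.

The reactant is a five-membered ring of four nitrogens and one carbon, with two aryl groups on it. Going round the ring by label: N1, N3, N9, C7, N4, and back to N1. C7 is the one ring carbon, and it carries a plain phenyl group. N1 carries a phenyl ring with chlorine on the ortho carbon. N3, N9 and N4 carry no substituent and no hydrogen. N4 is the ring atom bonded to both substituted positions, while N3 and N9 are adjacent nitrogens that make up the other arc of the ring between N1 and C7.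

C7-N9 and N1-N3 are the two bonds that break, and no bond forms between atoms that were apart in the reactant. These two breaks cut the ring in two places and take out N3 and N9 as a unit. That unit is dinitrogen, `[N:3]#[N:9]`, with N3-N9 now a triple bond. The other fragment, `Clc1ccccc1[N-:1][N+:4]#[C:7]c1ccccc1`, is an open chain: the chlorophenyl group on N1, then N4, then C7 with its phenyl group. C7-N4 is a triple bond there, N4 bears a formal positive charge and N1 a formal negative charge, whereas the reactant as drawn has no formal charges. The chlorine and both aryl rings take no part in the drawn change.

Electronic energies in the gas phase, barriers from the reactant at its lowest located minimum; both levels on geometries from B3LYP-D3(BJ)/def2-SVP. The barrier of this step: 34.4 kcal/mol at B3LYP-D3(BJ)/def2-SVP; 31.8 kcal/mol at B3LYP-D3(BJ)/def2-TZVP; the move, -2.6 kcal/mol. Eight of ten of the 125 steps of its class computed alike show a move between -3.8 kcal/mol and -3.2 kcal/mol, with a median of -3.5 kcal/mol: this step lies over the upper end of that span. For a next step of this class computed alike: add the class's median to the barrier at B3LYP-D3(BJ)/def2-SVP and allow for 0.3 kcal/mol: so near the sum came to the barrier at B3LYP-D3(BJ)/def2-TZVP in eight of ten or more of these steps. For this step the sum did not come within the allowance: 30.9 kcal/mol, 0.9 kcal/mol from its barrier at B3LYP-D3(BJ)/def2-TZVP.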